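In `C[S:8]Cc1ccoc1.C/C=C/[CH2:2][Cl:3]>>C/C=C/[CH2:2][S@@+:8](C)Cc1ccoc1.[Cl-:3]` the sulfur S8 carries a methyl group and a methylene group bonded to a furan ring. The carbon C2 carries the chlorine Cl3 and stands next to a carbon-carbon double bond, whose other end bears a methyl group. The new bond S8-C2 forms and C2-Cl3 breaks, so two neutral molecules give a sulfonium cation and a chloride anion. As drawn, from left to right, this step is a bimolecular alkylation of a sulfide by an alkyl halide to a sulfonium salt.

From these structures one would expect the double bond next to C2 to ease backside attack, compared with a simple primary alkyl chloride. The forecaster reasoned that the partial positive charge at C2 in the transition state should spread into the alkene. The forecaster judged chloride a competent leaving group but no outstanding one. The forecaster thought the sulfur soft and polarizable but only moderately nucleophilic, and it expected the furan-bearing substituent to weaken the nucleophile slightly. The forecaster expected a barrier typical of sulfide alkylation by an activated primary halide in a polar medium. The forecaster reasoned that the step should run somewhat uphill, since solvation of the two ions in the continuum should only partly compensate for the charge separation.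

For the numbers that follow, barriers are counted from the separated molecules; unless something else is named they are given in electronic energy, in a conductor-like polarizable continuum model of acetonitrile, at ωB97M-V/def2-TZVP//B3LYP-D3(BJ)/ma-def2-SVP (with p functions on hydrogen); the geometries were optimised in that medium too. The calculation finds a 16.6 kcal/mol barrier in electronic energy above the separated molecules at ωB97M-V/def2-TZVP//B3LYP-D3(BJ)/ma-def2-SVP (with p functions on hydrogen) in a conductor-like polarizable continuum model of acetonitrile. The blind forecast of 23.0 kcal/mol for the barrier in electronic energy above the separated molecules at ωB97M-V/def2-TZVP//B3LYP-D3(BJ)/ma-def2-SVP (with p functions on hydrogen) in a conductor-like polarizable continuum model of acetonitrile came out 6.4 kcal/mol too high.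

This one saddle point can be quoted in several kinds of energy, and each kind is taken here in turn. Next comes a 16.5 kcal/mol barrier in electronic energy with zero-point energy above the separated molecules at ωB97M-V/def2-TZVP//B3LYP-D3(BJ)/ma-def2-SVP (with p functions on hydrogen) in a conductor-like polarizable continuum model of acetonitrile. Enthalpy brings a 16.9 kcal/mol barrier in enthalpy above the separated molecules at ωB97M-V/def2-TZVP//B3LYP-D3(BJ)/ma-def2-SVP (with p functions on hydrogen) in a conductor-like polarizable continuum model of acetonitrile. The step to free energy yields a 27.1 kcal/mol barrier in free energy (harmonic, 1 atm) above the separated molecules at ωB97M-V/def2-TZVP//B3LYP-D3(BJ)/ma-def2-SVP (with p functions on hydrogen) in a conductor-like polarizable continuum model of acetonitrile. The treatment of the low modes then gives a 28.9 kcal/mol barrier in free energy (low modes after Grimme, 1 atm) above the separated molecules at ωB97M-V/def2-TZVP//B3LYP-D3(BJ)/ma-def2-SVP (with p functions on hydrogen) in a conductor-like polarizable continuum model of acetonitrile.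

A further choice remains within free energy. The standard state of a dissolved species is the reference pressure or concentration to which its free energy is referred. With the harmonic treatment, the change of standard state leads to a 25.2 kcal/mol barrier in free energy (harmonic, 1 M) above the separated molecules at ωB97M-V/def2-TZVP//B3LYP-D3(BJ)/ma-def2-SVP (with p functions on hydrogen) in a conductor-like polarizable continuum model of acetonitrile. With the low modes after Grimme, the same change leads to a 27.0 kcal/mol barrier in free energy (low modes after Grimme, 1 M) above the separated molecules at ωB97M-V/def2-TZVP//B3LYP-D3(BJ)/ma-def2-SVP (with p functions on hydrogen) in a conductor-like polarizable continuum model of acetonitrile.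

The starting point of the count is a separate choice. The saddle point then stands as a 19.9 kcal/mol barrier in electronic energy above the complex of the two partners at ωB97M-V/def2-TZVP//B3LYP-D3(BJ)/ma-def2-SVP (with p functions on hydrogen) in a conductor-like polarizable continuum model of acetonitrile. The same complex serves as the zero for a 21.0 kcal/mol barrier in free energy (harmonic, 1 M) above the complex of the two partners at ωB97M-V/def2-TZVP//B3LYP-D3(BJ)/ma-def2-SVP (with p functions on hydrogen) in a conductor-like polarizable continuum model of acetonitrile.

The last question is where the step leads. The separated species show a reaction energy in electronic energy between the separate, relaxed molecules of the two sides at ωB97M-V/def2-TZVP//B3LYP-D3(BJ)/ma-def2-SVP (with p functions on hydrogen) in a conductor-like polarizable continuum model of acetonitrile that comes to -1.2 kcal/mol. The blind forecast of 6.0 kcal/mol for the reaction energy in electronic energy between the separate, relaxed molecules of the two sides at ωB97M-V/def2-TZVP//B3LYP-D3(BJ)/ma-def2-SVP (with p functions on hydrogen) in a conductor-like polarizable continuum model of acetonitrile came out 7.2 kcal/mol too high. The path itself has a reaction energy in electronic energy between the minima at the two ends of the path at ωB97M-V/def2-TZVP//B3LYP-D3(BJ)/ma-def2-SVP (with p functions on hydrogen) in a conductor-like polarizable continuum model of acetonitrile that comes to -4.8 kcal/mol. The geometry method has a reaction energy in electronic energy between the minima at the two ends of the path at B3LYP-D3(BJ)/ma-def2-SVP (with p functions on hydrogen) in a conductor-like polarizable continuum model of acetonitrile that comes to -8.7 kcal/mol.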